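Bonds to make in `[CH:4]#[N+:7][CH2-:8].C[N:5]=[CH2:6]>>C[N:5]1[CH2:8][N:7]=[CH:4][CH2:6]1`: C4-C6 and C8-N5, with none drawn as breaking. As drawn, from left to right, this step is a 1,3-dipolar cycloaddition of a nitrile ylide to an imine. The ylide `[CH:4]#[N+:7][CH2-:8]` is a three-atom chain: C4 carries one hydrogen and a triple bond to N7, N7 carries the formal plus charge, and C8 is a methylene end with the formal minus charge. The imine `[CH2:6]=[N:5]C` has a methyl group on N5 and a methylene end, C6, double-bonded to it. C6-N5 drops to a single bond. New in `C[N:5]1[CH2:6][CH:4]=[N:7][CH2:8]1` is a five-membered ring without formal charges: N5 now bears the two methylene carbons, C6 and C8, beside its methyl group, and C4 now bears C6, its hydrogen and a double bond to N7. Both barriers are electronic energies in the gas phase, counted from the separated molecules, on geometries from B3LYP-D3(BJ)/def2-SVP. +2.1 kcal/mol: by so much this step's barrier moves from B3LYP-D3(BJ)/def2-SVP, 4.0 kcal/mol, to ωB97M-V/def2-TZVP, 6.1 kcal/mol. Eight of ten of the 31 steps of its class computed alike show a move between +1.9 kcal/mol and +3.1 kcal/mol, with a median of +2.3 kcal/mol: this step lies inside that span. To estimate the barrier at ωB97M-V/def2-TZVP of a next step computed alike, take its barrier at B3LYP-D3(BJ)/def2-SVP, add the median of the class and keep 0.8 kcal/mol as allowance; eight of ten or more of the counted steps lay inside. Left as it stands, this step's 4.0 kcal/mol at B3LYP-D3(BJ)/def2-SVP lies 2.1 kcal/mol from its barrier at ωB97M-V/def2-TZVP; once the median is added the distance is 0.2 kcal/mol (the sum: 6.3 kcal/mol): within the allowance. This step is one of the 31 steps counted.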